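`C/[CH:9]=[CH:5]/C.Clc1ccc([C:8](=[O:10])[O:3][OH:7])cc1>>C[C@@H:9]1[C@@H:5](C)[O:7]1.Clc1ccc([C:8]([OH:10])=[O:3])cc1`

`C/[CH:9]=[CH:5]/Br.Clc1ccc([C:8](=[O:10])[O:3][OH:7])cc1>>C[C@@H:9]1[C@@H:5](Br)[O:7]1.Clc1ccc([C:8]([OH:10])=[O:3])cc1`

One class holds both reactions shown: taken from left to right as drawn, either one is an epoxidation of an alkene by a peracid (the Prilezhaev reaction).

One group separates the two reactions: the methyl member carries a methyl group on C5, and the bromo member carries a bromine atom there. On the left-hand side of the methyl member stand an alkene with a methyl group at each end of its double bond, C9-C5, and para-chloroperbenzoic acid. The left-hand side of the bromo member holds an alkene with a methyl group on C9 and the bromine on C5, and the same peracid. On the right-hand side, each member has the epoxide of its alkene and para-chlorobenzoic acid. Each epoxide is a three-membered ring of two carbons and one oxygen. The ring oxygen is O7, which on the left-hand side stands in the peroxy group of the peracid, bonded to O3 and H7.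

For both members, the right-hand side has C9-O7 and C5-O7, which close the ring, and H7-O10, which puts the hydrogen on the acid. Gone from the right-hand side are O7-O3 and O7-H7. C9-C5 drops to a single bond, C8-O10 drops to a single bond, and O3-C8 rises to a double bond. The changed group stands directly on C5, an atom whose bonds change, on both sides: on a carbon of the double bond on the left, on a ring carbon bonded to O7 on the right.

For both members the reaction energy is taken between the separate, relaxed molecules of the two sides, right-hand side less left-hand side; reaction energies are ranked with their signs, the more negative being the lower, and not ranked at 1.0 kcal/mol or less apart; the same structures, those optimised at B3LYP-D3(BJ)/def2-SVP, are used at both levels; only the level changes; the reaction energies stay electronic and in the gas phase.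

The methyl member has a reaction energy of -56.2 kcal/mol at M06-2X/def2-TZVP, the bromo member one of -54.9 kcal/mol: the methyl member is lower in reaction energy by 1.3 kcal/mol.

At ωB97M-V/def2-TZVP the methyl member shows a reaction energy of -53.2 kcal/mol, the bromo member one of -52.2 kcal/mol; the two differ by 1.0 kcal/mol: too close to call.

The bromo member's reaction energy less the methyl member's equals the energy of an exchange on paper, in which the bromo member's reaction runs forwards and the methyl member's backwards.

As the level changes, the methyl member's reaction energy shifts by +3.0 kcal/mol, the bromo member's by +2.7 kcal/mol; with its sign, the difference is +1.3 kcal/mol before and +1.0 kcal/mol after the change, 0.3 kcal/mol apart.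

The count for this class covers 756 pairs built from 492 reactions: by size, reaction energies shift by 3.1 kcal/mol in the median and differences change by 0.2 kcal/mol; eight in ten differences change by no more than 0.4 kcal/mol; of 420 pairs with a lower member at M06-2X/def2-TZVP, that member is still the lower at ωB97M-V/def2-TZVP in 391, the other one in none, and the call is too close in 29; this pair is one of the pairs counted for the class.

Looking ahead to the next pair of this class, the difference at ωB97M-V/def2-TZVP can be put equal to the one at M06-2X/def2-TZVP, a rule that is off by 0.4 kcal/mol or less eight times out of ten; in 391 of the 420 ranked pairs the lower member stays the same; a difference changes by 0.2 kcal/mol in the median, a reaction energy on its own shifts by 3.1 kcal/mol: at least twice as much; the 0.4 kcal/mol reflects how the differences scatter, not how accurate either level is.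

The rule, applied to this pair, misses by 0.3 kcal/mol, within the 0.4 kcal/mol allowed; the methyl member lies lower at M06-2X/def2-TZVP, while at ωB97M-V/def2-TZVP no lower member can be named.

How often such an estimate holds was counted on some computed cases of the class; for further cases it may hold less often.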